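The forecaster saw the structures, the bonds that change, the level, the medium and what was asked. It saw no number of the calculation. I begin with the same drawing.

The step as drawn: `Cc1nn(c2[n:7]cc(cc21)CCCO)C.c1cc(F)ccc1[CH2:5][Br:1]>>c12c(cc(CCCO)c[n+:7]1[CH2:5]c1ccc(F)cc1)c(nn2C)C.[Br-:1]`.

The change drawn is a substitution of halide by a pyridine-type nitrogen.

I read the left side. N7 is a ring nitrogen with two ring neighbours and no methyl group on it. C5 is the methylene carbon, bonded to Br1 and to a benzene ring that bears fluorine opposite it. The hydroxypropyl chain stands on the substrate's pyridine-type ring.

I read the right side. N7 carries a formal positive charge, and Br1 stands alone as bromide. N7-C5 forms and C5-Br1 breaks. Two neutral molecules give a cation and an anion.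

Now the forecaster's reasoning. The forecaster reasoned that only mutual attraction would steady the developing charges. It expected the transition state to lie above the separated reactants. The forecaster thought that the benzylic carbon would help and that bromide would be a good leaving group. The forecaster reasoned that bringing two molecules together would cost free energy. That cost would come on top of an electronic barrier.

For the geometry, the forecaster reasoned that C5-Br1 would have to stretch before ion-pair attraction paid back. The forecaster expected the nearby N-methyl group to keep the incoming nitrogen somewhat further out. It guessed one barrier and two lengths at the transition state.

I turn to the calculation.

OrbMol v2 (a neural network potential) yielded both energies and geometries.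

For the energies, values are gas-phase free energy (Grimme's treatment of low modes, 298 K, 1 atm), counted from the isolated molecules, unless said otherwise.

The climb to the saddle point comes out as a 38.7 kcal/mol barrier. The path was followed from a single starting conformer.

The blind forecast of 28.0 kcal/mol for the barrier proved 10.7 kcal/mol too low.

Next I look at the saddle point itself. Charges and Wiberg bond orders stem from GFN2-xTB.

The bonding there shows an N7-C5 bond order of 0.38 at the saddle point and a C5-Br1 bond order of 0.42.

The three reacting atoms have N7-C5-Br1 at 161° at the transition state.

I check the two molecules as well: the substrate has given up charge at the saddle point, and the fluorobenzyl bromide has taken up charge at the transition state.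

Now the forming bond. The product has an N7-C5 distance of 1.49 Å at the path's end. The saddle point has N7-C5 measuring 1.95 Å at the saddle.

The guess of 2.08 Å for N7-C5 came out 0.13 Å too long.

Now the breaking bond. The reactant has C5-Br1 measuring 1.97 Å in the path's first minimum. The saddle point has C5-Br1 of length 2.61 Å at the transition state.

The guess of 2.50 Å for C5-Br1 came out 0.11 Å too short. The potential approximates ωB97M-V with def2-TZVPD.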